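How does the hydrogen get across in `C/[C:8]([CH3:6])=[CH:3]/[CH:1]=[CH:4]\C=C\Cl>>C[C:8](=[CH2:6])/[CH:3]=[CH:1]\[CH2:4]/C=C/Cl`, and what does the crossing cost?

Seeing these structures, the forecaster pictured a hydrogen handed along a diene while the double bonds slide by one position. Let us read the drawing slowly, with a pencil in hand. H6 starts on the methyl carbon C6, and C6 is bonded to C8. The chain runs on through C3 and C1 to C4, which carries the chlorovinyl arm. On the product side the former H6 stands on C4. So H6-C4 forms and H6-C6 breaks. Along the chain, C6-C8 rises to a double bond, C8-C3 drops to a single bond, C3-C1 rises to a double bond and C1-C4 drops to a single bond.

As drawn, from left to right, this step is a [1,5]-sigmatropic hydrogen shift.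

The forecaster reasoned that the saturated C4 would cut the chlorovinyl unit off from the conjugated chain, and that the new terminal methylene would be a less substituted alkene. The forecaster argued that the barrier would come mainly from bringing C6 and C4 close and twisting the diene. The loss of conjugation should push that barrier slightly upward. The forecaster expected a central transition state. Both distances to H6 should lie close to each other, with H6-C4 a little shorter than H6-C6.

Now let us turn to the calculation, and take the geometry of the crossing point to begin with. The optimised saddle point has a single imaginary frequency of 1531i cm-1, and its geometry holds an H6-C4 distance of 1.45 Å at the transition state. The forecast of 1.40 Å for H6-C4 is 0.05 Å shorter than the calculated value and counts as a hit. On the other side of the migrating hydrogen stands an H6-C6 distance of 1.44 Å. The forecast of 1.44 Å for H6-C6 is exactly the calculated value and counts as a hit.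

Distances are one view of the crossing, and bond orders give another. The charges are IAO charges and the bond orders are of Wiberg's kind, in the IAO basis, at B3LYP-D3(BJ)/def2-SVP. Around the hydrogen, the saddle point carries a bond order of 0.44 for H6-C4 at the transition state and a bond order of 0.46 for H6-C6. Along the carbon chain it carries a bond order of 1.40 for C6-C8 and a bond order of 1.35 for C8-C3, next to a bond order of 1.55 for C3-C1 and a bond order of 1.28 for C1-C4. On average the two forming and breaking bonds stand at 50% of their change in bond order. The blind forecast that the transition state would be central holds: the saddle point is central. The path has a single stage, and along the path H6-C6 and H6-C4 change together.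

That leaves your second question, the cost. Unless something else is named, an energy here is an electronic energy at ωB97M-V/def2-TZVP on geometries from B3LYP-D3(BJ)/def2-SVP in the gas phase, and a barrier is counted from the reactant at its lowest located minimum. Between the two ends of the step, the calculation arrives at a reaction energy of 8.1 kcal/mol in electronic energy between the separate, relaxed molecules of the two sides at ωB97M-V/def2-TZVP//B3LYP-D3(BJ)/def2-SVP in the gas phase. For the climb itself, the barrier in electronic energy above the reactant at its lowest located minimum in the gas phase, always with the saddle point and the minima on both sides as optimised at B3LYP-D3(BJ)/def2-SVP, comes to 43.0 kcal/mol at B3LYP-D3(BJ)/def2-SVP, 44.5 kcal/mol at M06-2X/6-31G(d), 41.9 kcal/mol at PBE0-D3(BJ)/def2-TZVP, 43.3 kcal/mol at ωB97X-D/def2-SVP and 44.4 kcal/mol at ωB97M-V/def2-TZVP. The blind forecast of 36.0 kcal/mol for the barrier in electronic energy above the reactant at its lowest located minimum at ωB97M-V/def2-TZVP//B3LYP-D3(BJ)/def2-SVP in the gas phase lies 8.4 kcal/mol under the calculated value.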